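The forecaster thought at once of a four-membered ring when it saw the structures. The reactant is `C[C@H](O)CC=O`, with labels `C[C@H:5]([OH:9])[CH2:7][CH:8]=O`, and the products are `[CH2:7]=[CH:5]C` and `O=[CH:8][OH:9]`. Read off the drawing: O9 sits on C5 in the reactant and on C8 in the product. So C8-O9 forms, C5-O9 breaks and C7-C8 breaks, and C5-C7 rises to a double bond. The four reacting atoms C5, O9, C8 and C7 make up the ring at the saddle point.

Now the forecaster's reasoning, kept short for my own later use. The forecaster reasoned that no hydrogen shifts within this ring to ease it, and it reasoned that a thermal four-electron reorganisation of this kind would be disfavoured. The barrier was therefore expected to be very high. The forecaster thought the methyl group on C5 would steady cationic character there as the carbon-oxygen bond stretches. The forecaster argued that the hydroxyl oxygen should act as an internal nucleophile toward the aldehyde carbon. These two points were expected to soften the barrier somewhat. The forecaster held that the neighbouring aldehyde group would assist the carbon-carbon cleavage. It therefore expected the carbon-carbon bond to be more stretched than the carbon-oxygen bond at the transition state. For the position, the forecaster judged that a new bond largely but not completely made should go with a central transition state.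

Next, what the calculation gives, geometry before anything else. The saddle point shows 1.63 Å for C8-O9 and 1.79 Å for C7-C8 and 2.02 Å for C5-O9 at the transition state. The forecast that the carbon-carbon bond would be more stretched than the carbon-oxygen bond does not hold.

A word on definitions for the bonding numbers: the bond orders are of Wiberg's kind, in the IAO basis and the charges are IAO charges, at B3LYP-D3(BJ)/def2-SVP on the data set's geometries. For the two breaking bonds the calculation gives this comparison: the bond order of C7-C8 at the transition state, 0.60, is larger than that of C5-O9, 0.32. The forming bond comes with a C8-O9 bond order of 0.65 at the transition state, and the future alkene bond with a C5-C7 bond order of 1.26. On how far each breaking bond has come: C7-C8 stands at 40% of its change in bond order, and C5-O9 stands at 67% of its change in bond order. For the forming bond, C8-O9 stands at 57% of its change in bond order. Over the set, the three forming and breaking bonds have made 54% of their change in bond order on average. Comparing shares of change, at the transition state, C7-C8 is less advanced than C5-O9. The charges in the ring are also worth noting down: the calculation gives a charge of 0.11 e on C5 at the transition state and a charge of -0.57 e on O9. On the carbon-carbon side it gives a charge of -0.36 e on C7 and a charge of 0.34 e on C8.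

Now the energies, and the convention comes before them: barriers are counted from the reactant as the data set optimised it on its own; unless something else is named they are given in electronic energy, in the gas phase, at B3LYP-D3/TZVP. The energies are the RGD1 data set's own, at B3LYP-D3/TZVP; the set assigned the saddle point to this reaction with a trained classifier and reports no path followed from it at a DFT level; bond orders and charges are ours, at B3LYP-D3(BJ)/def2-SVP on the data set's geometries. For the forward direction the calculation gives a 55.3 kcal/mol barrier in electronic energy at B3LYP-D3/TZVP in the gas phase (above the reactant as the data set optimised it on its own). Between the two sides it gives a reaction energy of 8.3 kcal/mol in electronic energy at B3LYP-D3/TZVP in the gas phase (between the molecules of the two sides, each as the data set optimised it on its own). For the way back it gives a reverse barrier of 47.0 kcal/mol in electronic energy at B3LYP-D3/TZVP in the gas phase (above the separate products, each as the data set optimised it on its own).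

The verdicts, item by item. On the height: the blind forecast of 68.0 kcal/mol for the barrier in electronic energy at B3LYP-D3/TZVP in the gas phase (above the reactant as the data set optimised it on its own) came out 12.7 kcal/mol too high. On the carbon-carbon bond: the blind forecast of 2.15 Å for C7-C8 at the transition state came out 0.36 Å too long. On the carbon-oxygen bond: the forecast of 2.00 Å for C5-O9 came out 0.02 Å too short, which counts as a hit. On the position of the saddle point: the blind forecast that the transition state would be central holds: this is a central transition state.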